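The reaction is `C[C:8](Cl)=[C:1]=O.CC(C)[CH:5]=[O:4]>>CC(C)[C@H:5]1[C@@:8](C)(Cl)[C:1](=O)[O:4]1`. C8 of the ketene `C[C:8](Cl)=[C:1]=O` carries a methyl group and a chlorine atom, and C8 is doubly bonded to C1, which carries the ketene's oxygen. In the aldehyde `CC(C)[CH:5]=[O:4]`, C5 carries an isopropyl group and a hydrogen atom and is doubly bonded to O4. The product `CC(C)[C@@H:5]1[O:4][C:1](=O)[C@:8]1(C)Cl` contains a ring of four atoms. To reach it, C8-C5 forms and C1-O4 forms, while C8-C1 drops to a single bond and C5-O4 drops to a single bond.

How high is the saddle point on the way there? A sceptic asks what has to be known before accepting any answer. Which kind of energy is meant, counted from where, by which method and in which medium? Does the height stay the same when the kind of energy or the method changes?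

The convention comes before the number: unless something else is named, an energy here is an electronic energy at ωB97M-V/def2-TZVP on geometries from B3LYP-D3(BJ)/def2-SVP in the gas phase, and a barrier is counted from the separated molecules. On that footing the step has a barrier of 20.0 kcal/mol in electronic energy above the separated molecules at ωB97M-V/def2-TZVP//B3LYP-D3(BJ)/def2-SVP in the gas phase.

What does zero-point energy do to that figure? The step then stands at a barrier of 21.3 kcal/mol in electronic energy with zero-point energy above the separated molecules at ωB97M-V/def2-TZVP//B3LYP-D3(BJ)/def2-SVP in the gas phase. And as an enthalpy? The computed value is a barrier of 20.5 kcal/mol in enthalpy above the separated molecules at ωB97M-V/def2-TZVP//B3LYP-D3(BJ)/def2-SVP in the gas phase. Is the free energy a different matter? The harmonic treatment gives a barrier of 34.7 kcal/mol in free energy (harmonic, 1 atm) above the separated molecules at ωB97M-V/def2-TZVP//B3LYP-D3(BJ)/def2-SVP in the gas phase. Does the treatment of the low modes matter? The same saddle point comes out with a barrier of 35.2 kcal/mol in free energy (low modes after Grimme, 1 atm) above the separated molecules at ωB97M-V/def2-TZVP//B3LYP-D3(BJ)/def2-SVP in the gas phase.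

Which standard state stands behind these free energies? A standard state is the reference at which each species is counted, and a free energy for dissolved molecules takes a fixed molar concentration as that reference, where a gas takes a fixed pressure. With the molar reference, the harmonic treatment comes to a barrier of 32.8 kcal/mol in free energy (harmonic, 1 M) above the separated molecules at ωB97M-V/def2-TZVP//B3LYP-D3(BJ)/def2-SVP in the gas phase. The treatment of the low modes on the same reference comes to a barrier of 33.3 kcal/mol in free energy (low modes after Grimme, 1 M) above the separated molecules at ωB97M-V/def2-TZVP//B3LYP-D3(BJ)/def2-SVP in the gas phase.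

One question remains: what happens when the geometries stay and the method changes? Keeping the structures of the saddle point and of the minima on both sides as B3LYP-D3(BJ)/def2-SVP gave them, the barrier in electronic energy above the separated molecules in the gas phase is 16.3 kcal/mol at B3LYP-D3(BJ)/def2-SVP, 16.8 kcal/mol at PBE0-D3(BJ)/def2-TZVP, 22.4 kcal/mol at ωB97X-D/6-311+G(d,p), 23.0 kcal/mol at ωB97X-D/def2-TZVP and 20.0 kcal/mol at ωB97M-V/def2-TZVP. Now each shift in turn. Set against B3LYP-D3(BJ)/def2-SVP, PBE0-D3(BJ)/def2-TZVP//B3LYP-D3(BJ)/def2-SVP moves the barrier, counted from the separated molecules, by 0.5 kcal/mol, which counts as about the same, both in electronic energy in the gas phase. Next, set against B3LYP-D3(BJ)/def2-SVP, ωB97X-D/6-311+G(d,p)//B3LYP-D3(BJ)/def2-SVP raises the barrier, counted from the separated molecules, by 6.1 kcal/mol, both in electronic energy in the gas phase. Lastly, set against B3LYP-D3(BJ)/def2-SVP, ωB97X-D/def2-TZVP//B3LYP-D3(BJ)/def2-SVP raises the barrier, counted from the separated molecules, by 6.7 kcal/mol, both in electronic energy in the gas phase.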